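What barrier does the step `C1C[N+:7]([O-:1])=[CH:4]C1.C[N:5]=[CH2:3]>>C[N:5]1[C@H:4]2CCC[N:7]2[O:1][CH2:3]1` have, and what margin belongs to a further step of its class? In the nitrone `[O-:1][N+:7]1=[CH:4]CCC1`, the reacting carbon C4 bears one hydrogen and a ring methylene and is double-bonded to N7. N7 carries the formal positive charge, the oxygen O1 with the formal negative charge, and another ring methylene. In the imine `[CH2:3]=[N:5]C`, the reacting carbon C3 is a plain methylene end, and N5 bears a methyl group. The step drawn here, read from left to right, is a 1,3-dipolar cycloaddition of a nitrone to an imine. Two bonds form: C4-N5 joins the nitrone's carbon to the imine's nitrogen, and O1-C3 joins the nitrone's oxygen to the imine's carbon. C4-N7 drops to a single bond, and so does N5-C3. The product `C[N:5]1[CH2:3][O:1][N:7]2CCC[C@H:4]12` has a new ring of O1, C3, N5, C4 and N7, which shares C4-N7 with the old ring. C4 is a stereocentre as drawn, and O1 and N7 carry no formal charge. One level throughout, B3LYP-D3(BJ)/def2-SVP, geometries and harmonic frequencies included; 298.15 K, ideal gases at 1 atm each; in this class two molecules meet at the saddle point; each barrier is taken from the separated molecules. From electronic to Gibbs free energy a barrier adds three changes: zero-point energy, thermal enthalpy, and entropy times minus the temperature. This step has an electronic barrier of 7.8 kcal/mol; in free energy it stands at 22.5 kcal/mol: a correction of +14.7 kcal/mol. Two molecules become one unit at the saddle point, so free motion turns into vibration: the entropy term alone comes to +13.5 kcal/mol. Counted over 64 of the class's steps, the correction has a median of +15.0 kcal/mol; the middle four fifths reach from +14.4 kcal/mol to +15.8 kcal/mol; the step told here lies inside that range. With only the electronic barrier of a further step in hand: add 15.0 kcal/mol, keep 0.8 kcal/mol as margin; at least four of five counted steps lay inside. Checked on this step itself: 22.8 kcal/mol from the rule, 22.5 kcal/mol from the calculation, a distance of 0.3 kcal/mol, inside the margin.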